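Which groups sit at the reacting atoms? In `COC(=O)C[N:10]=[C:2]=[N:7]C.[O:9]=[CH:3][OH:1]>>COC(=O)C[NH:10]/[C:2](=[N:7]/C)[O:9][CH:3]=[O:1]`, the left side has two molecules. The first, `C[N:7]=[C:2]=[N:10]CC(=O)OC`, is a carbodiimide with C2 as its central carbon; N7 bears a methyl group, and N10 bears a methylene group that carries the methyl ester. The second, `[O:9]=[CH:3][OH:1]`, is formic acid: on C3 stand the carbonyl oxygen O9 and the hydroxyl oxygen O1, and H1 is the hydroxyl hydrogen.

The step drawn here, read from left to right, is an addition of a carboxylic acid to a carbodiimide over a ring of six, giving the O-acylisourea.

Which bonds are new on the product side? The right side is the one molecule `C/[N:7]=[C:2](/[NH:10]CC(=O)OC)[O:9][CH:3]=[O:1]`. C2-O9 forms, which joins the acid's carbonyl oxygen of the left side to the central carbon. N10-H1 forms as well, which gives N10 a hydrogen it lacks on the left.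

Which bond is gone? O1-H1 breaks, and O1 carries no hydrogen on the right.

Which bonds are drawn with a new order? N10-C2 drops to a single bond. O9-C3 drops to a single bond, and C3-O1 rises to a double bond.

What stands at C3 on the product side? O9 now bridges C2 and C3, and O1 is the carbonyl oxygen of the formyl group that this bridge carries.

The geometries, the harmonic frequencies and the energies all come from one level, B3LYP-D3(BJ)/def2-SVP in the gas phase; in this class two molecules become one; both reaction energies are differences between the separate, relaxed molecules of the two sides, product side less reactant side; ideal gases, 1 atm for each species, 298.15 K: so the free energies are defined; the entropy term is the step's change of entropy times minus the temperature, and entropy that is lost gives that term a plus sign.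

This step's reaction energy: -20.6 kcal/mol in electronic energy, -5.0 kcal/mol in free energy; the correction is +15.6 kcal/mol.

The entropy term alone comes to +13.4 kcal/mol: the product is one molecule where two moved and turned freely, and that motion is now vibration; zero-point energy and thermal enthalpy make up the other +2.2 kcal/mol of the correction.

Across all classes, over 30,148 computed steps in which two molecules become one (none larger than 28 non-hydrogen atoms), the corrections have their median at +18.1 kcal/mol; +16.0 kcal/mol to +19.8 kcal/mol holds four in five; where no class is known, the rule by the count of molecules serves: add 18.1 kcal/mol to the electronic reaction energy and keep a margin of 2.1 kcal/mol. The margin is too narrow for some kinds of joining, though, whose correction is only about 15 kcal/mol.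

In this one class 71 steps are counted: median correction +15.3 kcal/mol, four fifths of them between +14.6 kcal/mol and +16.4 kcal/mol; this step's own correction lies inside that range.

The class's own rule puts the reaction energy in free energy of a further step of the class at its electronic reaction energy plus 15.3 kcal/mol, margin 1.1 kcal/mol, that range's farthest reach from its median, which covers at least four in five of the counted steps; such a margin covers the correction alone and says nothing of how accurate either reaction energy is.

This step by the count of molecules: -2.5 kcal/mol, against -5.0 kcal/mol from the calculation, a gap of 2.5 kcal/mol, outside the count's margin of 2.1 kcal/mol.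

By the class's rule the estimate is -20.6 kcal/mol plus 15.3 kcal/mol, or -5.3 kcal/mol: a gap of 0.3 kcal/mol to the computed -5.0 kcal/mol, inside that rule's margin of 1.1 kcal/mol; the nearer estimate is the class's.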